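The diene `C1=CC(c2ccccc2)=CC1` meets the aldehyde `O=CCF`: by which paths can the two join, and how high is each barrier?

Start with what every path shares. Write the diene with its labels as `c1ccc([C:9]2=[CH:1]C[CH:4]=[CH:5]2)cc1` and the aldehyde as `FC[CH:7]=[O:2]`. The ring of the diene has five atoms. C9 carries the phenyl group and is double-bonded to C1, C4 is double-bonded to C5, C5 is joined to C9, and a methylene carbon links C1 to C4. The two ends of the diene are C1 and C4. The aldehyde offers its carbon C7, which bears the fluoromethyl group, and its oxygen O2. Whatever the path, two new bonds form, one from C7 and one from O2, each to an end of the diene. C5-C9 rises to a double bond, C7-O2 drops to a single bond, and C4-C5 and C9-C1 each drop to a single bond. At the transition state the reacting atoms form a ring of six atoms, on all four paths.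

Now the fork. On the para paths C4-C7 and C1-O2 form, as in `c1ccc([C:9]2=[CH:1]C[CH:4]=[CH:5]2)cc1.FC[CH:7]=[O:2]>>FC[C@@H:7]1[C@@H:4]2C[C@@H:1]([C:9](c3ccccc3)=[CH:5]2)[O:2]1`. On the meta paths C1-C7 and C4-O2 form, as in `c1ccc([C:9]2=[CH:1]C[CH:4]=[CH:5]2)cc1.FC[CH:7]=[O:2]>>FC[C@@H:7]1[C@@H:1]2C[C@@H:4]([CH:5]=[C:9]2c2ccccc2)[O:2]1`. The para paths put O2 on the carbon next to C9, and the meta paths put C7 there. Each pair of bonds goes by two names, exo and endo. The exo para product is `FC[C@H]1O[C@H]2C[C@@H]1C=C2c1ccccc1`, the endo para product `FC[C@H]1O[C@@H]2C[C@H]1C=C2c1ccccc1`, the exo meta product `FC[C@H]1O[C@@H]2C=C(c3ccccc3)[C@H]1C2` and the endo meta product `FC[C@H]1O[C@H]2C=C(c3ccccc3)[C@@H]1C2`.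

Three questions stay open. How far have the two new bonds come at each transition state? How high is each barrier? And how do the transition states compare with one another?

One convention for the bonds: by bond order is meant the Wiberg bond order in the IAO basis, at B3LYP-D3(BJ)/def2-SVP. For the energies, the level is ωB97M-V/def2-TZVP//B3LYP-D3(BJ)/def2-SVP in the gas phase, the energies are given in electronic energy and a barrier is counted from the separated molecules, unless something else is named.

Take the exo para path. There C4-C7 stands at 53% of its change in bond order at the transition state of the exo para path, and C1-O2 stands at 36% of its change in bond order. This path has a barrier on the exo para path of 17.5 kcal/mol in electronic energy above the separated molecules at ωB97M-V/def2-TZVP//B3LYP-D3(BJ)/def2-SVP in the gas phase.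

The exo meta path joins the atoms the other way round. Here C1-C7 stands at 57% of its change in bond order at the transition state of the exo meta path, and C4-O2 stands at 29% of its change in bond order. Its profile shows a barrier on the exo meta path of 14.8 kcal/mol in electronic energy above the separated molecules at ωB97M-V/def2-TZVP//B3LYP-D3(BJ)/def2-SVP in the gas phase.

C4-C7 and C1-O2 are again the new bonds on the endo para path. In its transition state C4-C7 stands at 52% of its change in bond order at the transition state of the endo para path, and C1-O2 stands at 37% of its change in bond order. The calculation arrives at a barrier on the endo para path of 15.6 kcal/mol in electronic energy above the separated molecules at ωB97M-V/def2-TZVP//B3LYP-D3(BJ)/def2-SVP in the gas phase.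

The endo meta path makes C1-C7 and C4-O2. C1-C7 stands at 53% of its change in bond order at the transition state of the endo meta path, and C4-O2 stands at 30% of its change in bond order. This path comes to a barrier on the endo meta path of 14.1 kcal/mol in electronic energy above the separated molecules at ωB97M-V/def2-TZVP//B3LYP-D3(BJ)/def2-SVP in the gas phase.

Now set the paths side by side, beginning with the two meta paths. The barrier in electronic energy above the separated molecules at ωB97M-V/def2-TZVP//B3LYP-D3(BJ)/def2-SVP in the gas phase of the endo meta path and that of the exo meta path lie 0.7 kcal/mol apart, which counts as about the same. For these two, the endo meta path and the exo meta path lie too close to name a winner.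

Where do the para paths stand? The barrier in electronic energy above the separated molecules at ωB97M-V/def2-TZVP//B3LYP-D3(BJ)/def2-SVP in the gas phase on the endo para path, 15.6 kcal/mol, is lower than that on the exo para path, 17.5 kcal/mol. Across the meta and para bonds, the barrier in electronic energy above the separated molecules at ωB97M-V/def2-TZVP//B3LYP-D3(BJ)/def2-SVP in the gas phase on the exo meta path, 14.8 kcal/mol, and that on the endo para path, 15.6 kcal/mol, are about the same. Within the endo shape, going from the endo para path to the endo meta path lowers the barrier in electronic energy above the separated molecules at ωB97M-V/def2-TZVP//B3LYP-D3(BJ)/def2-SVP in the gas phase by 1.5 kcal/mol, from 15.6 kcal/mol to 14.1 kcal/mol. The highest barrier in electronic energy above the separated molecules at ωB97M-V/def2-TZVP//B3LYP-D3(BJ)/def2-SVP in the gas phase in the series is 17.5 kcal/mol, on the exo para path. Across the four paths the spread is a range of 3.4 kcal/mol between the lowest and the highest value of the barrier in electronic energy above the separated molecules at ωB97M-V/def2-TZVP//B3LYP-D3(BJ)/def2-SVP in the gas phase in the series.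

How do the transition states themselves compare? Where do they stand along their paths? The transition state is central in all four paths. How evenly have the two new bonds come in each? In rising order of the synchronicity at the transition state: the exo meta path, 0.67; the endo meta path, 0.73; the exo para path, 0.81, and the endo para path, 0.83, about the same. On the meta paths, which new bond has come further? C1-C7 is further along than C4-O2 at the transition state of the exo meta path, and at the transition state of the endo meta path, C4-O2 is less advanced than C1-C7.

One last question concerns the far side of each path: how do the four products compare with the separate molecules? In rising order of the reaction energy in electronic energy between the separate, relaxed molecules of the two sides at ωB97M-V/def2-TZVP//B3LYP-D3(BJ)/def2-SVP in the gas phase: the endo meta path, -17.6 kcal/mol; the exo meta path, -16.5 kcal/mol, and the endo para path, -16.4 kcal/mol, and the exo para path, -15.7 kcal/mol, about the same.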